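Which bonds have to be made, and which have to be broken, in `[n:1]1[c:11](C)[n:9][n:10][c:2](-c2ccc(cc2)C(Nc2c(cnc(n2-c2ccccc2)=S)Cc2ccccc2)=O)[n:4]1.[C@H]12[CH:8]=[CH:7][C@@H](C2)CC1>>[C@H:7]12[C@H]3C[C@@H]([C@H:8]1[C@:2]1(c4ccc(C(Nc5n(c(=S)ncc5Cc5ccccc5)-c5ccccc5)=O)cc4)[N:4]=[N:1][C@@:11]2(C)[N:9]=[N:10]1)CC3`? C2-C8 and C11-C7 form, each joining a ring carbon of the substrate to an alkene carbon of the norbornene. No pair of atoms bonded in the reactants comes apart. In the drawn product, N10-C2, C2-N4, C11-N9, C11-N1 and C8-C7 each drop to a single bond, while N9-N10 and N4-N1 each rise to a double bond.

As drawn, the step is a cycloaddition of an alkene to a tetrazine, as far as the bicycle that still holds nitrogen.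

What sits on the reacting atoms? C11 carries a methyl group. C2 carries a benzene ring, and that ring bears the amide group that links it to the rest of the substrate. C7 and C8 each carry one hydrogen and one bridgehead carbon of the norbornene. The groups on C2 and C11 differ. Are the two new bonds equally long at the saddle point, and if they differ, which is the shorter? OrbMol v2 (a neural network potential) yielded both geometries and energies. The potential approximates ωB97M-V/def2-TZVPD. Geometries and energies both carry a correction from a small network trained on similar steps at the potential's target DFT level.

C2-C8 at the saddle, 2.19 Å, is longer than C11-C7, 2.15 Å. What scale do the finished bonds give? They measure a C2-C8 distance of 1.56 Å in the path's last minimum and a C11-C7 distance of 1.55 Å at the path's product end.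

Distances cover only the new bonds, and the sceptic also has to ask about the bonds that change their order. Here GFN2-xTB supplied both the charges and the Wiberg bond orders. The two new bonds show C2-C8 with a bond order of 0.27 in the transition structure and C11-C7 with a bond order of 0.29. Between the alkene carbons the calculation shows C8-C7 with a bond order of 1.52. What about the ring of the substrate? Around C2 stand N10-C2 with a bond order of 1.25 and C2-N4 with a bond order of 1.22. Around C11 stand C11-N9 with a bond order of 1.25 and C11-N1 with a bond order of 1.22. The two nitrogen-nitrogen bonds show N9-N10 with a bond order of 1.51 and N4-N1 with a bond order of 1.56.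

Has charge moved between the partners, and in which direction? The norbornene has given up electron density at the saddle point, and the substrate has taken up electron density at the transition state.

Two questions remain: how high is the saddle point, and where does the step finish? For the energies, values are gas-phase electronic energy, measured from the separate molecules. The climb comes out as a 7.7 kcal/mol barrier. For the overall step, the calculation gives an energy change of -29.8 kcal/mol between the isolated, relaxed molecules of the two sides. A single initial conformer lies behind the barrier.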